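The question is how high the barrier of the step `c1(S(c2cc(ccc2)F)(=O)=O)cc2CCC[C@@H](C[N:6](CCC[CH2:5][Br:7])CC(N)=O)c2cc1>>c1c(cccc1F)S(=O)(c1cc2c(cc1)[C@H](C[N+:6]1([CH2:5]CCC1)CC(N)=O)CCC2)=O.[Br-:7]` stands and how long the bonds N6-C5 and C5-Br7 are at its transition state.

On seeing the structures, the forecaster thought that two neutral ends would become a cation and an anion within one molecule. The forecaster judged that nothing would shelter that charge separation, and that such a step should be costly. The forecaster argued that several features should lower the cost. Closing a five-membered ring should be cheap and quick, since only a few chain rotors would freeze. Bromide should leave readily, since its bond to carbon should be fairly weak. Against that, the forecaster reasoned that the carbamoylmethyl arm would make the nitrogen somewhat less nucleophilic. The amino hydrogens of the primary amide might reach the departing bromide and offer some help. The sulfonyl-bearing aryl region might add some electrostatic support. The tether should keep the approach from being perfectly linear, at a small cost. The forecaster concluded that these effects would partly cancel in a single estimate of the barrier.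

For the geometry, the forecaster reasoned that bromide would have to be pulled well away before the ion pair gained stability. The C5-Br7 bond should therefore be strongly stretched. The forecaster expected the forming N6-C5 bond to be fairly advanced, though clearly longer than a finished ammonium bond.

What happens here is a ring closure in which an amine displaces bromide from its own chain. The ring of the product holds five atoms, one nitrogen and four carbons. Both other substituents on the nitrogen stand unchanged in the product, an ammonium cation, with bromide as the anion.

Now the energies. Barriers count from the minimum at the start of the path, as gas-phase free energy (Grimme's treatment of low modes, at 298 K and 1 atm), unless said otherwise. Energies and structures were obtained with the neural network potential OrbMol v2. The ring closure comes with a -5.7 kcal/mol reaction energy, from one end of the path to the other, with the products still together as an ion pair. The transition state presents a 28.1 kcal/mol barrier. The blind guess of 24.0 kcal/mol for the barrier lies 4.1 kcal/mol under the calculated value. The barrier is that of one starting conformer.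

Next, the two bonds. Bond orders are Wiberg's, from GFN2-xTB. Take N6-C5, the new bond of the ring. The product shows N6-C5 at 1.53 Å at the path's end. The saddle point shows a bond order of 0.31 for N6-C5 in the transition structure, with N6-C5 of length 2.05 Å in the transition state. The guess of 2.09 Å for N6-C5 is 0.04 Å longer than the calculated value.

Then comes C5-Br7, the bond that breaks. The reactant has C5-Br7 of length 1.95 Å at the path's start. The saddle point has a bond order of 0.57 for C5-Br7 at the saddle, with a C5-Br7 separation of 2.48 Å at the saddle. The guess of 2.60 Å for C5-Br7 is 0.12 Å longer than the calculated value. The potential aims to copy ωB97M-V with def2-TZVPD.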